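A methyl group sits on each nitrogen of the carbodiimide `CN=C=NC`, and the acid `O=C(O)C1OCCO1` carries a five-membered ring with two oxygens, whose carbon between those oxygens bears the carboxyl group. The whole step as drawn, with labels on the reacting atoms, is `C[N:10]=[C:8]=[N:5]C.C1COC([C:2](=[O:6])[OH:7])O1>>C[NH:10]/[C:8](=[N:5]/C)[O:6][C:2](C1OCCO1)=[O:7]`. The step drawn here, read from left to right, is an addition of a carboxylic acid to a carbodiimide over a ring of six, giving the O-acylisourea. C8 is the central carbon of the carbodiimide, and N10 is one of its two nitrogens, the other being N5. In the acid, C2 is the carboxyl carbon, O6 is its doubly bonded oxygen, and O7 is the hydroxyl oxygen that carries H7. The product side holds a single molecule, the O-acylisourea `C/[N:5]=[C:8](/[NH:10]C)[O:6][C:2](=[O:7])C1OCCO1`. Two bonds are new there: N10-H7, which puts H7 on a nitrogen bearing a methyl group, and C8-O6, which joins the acid's oxygen to the central carbon of the carbodiimide. One bond is gone: O7-H7. N10-C8 drops to a single bond. In the acid part, O6-C2 drops to a single bond and C2-O7 rises to a double bond. O6 now stands as the bridge between C2 and C8, while O7 is the carbonyl oxygen of the product.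

Throughout this class two molecules become one; energies, geometries and harmonic frequencies alike come from B3LYP-D3(BJ)/def2-SVP, gas phase; each reaction energy is the difference between the separate, relaxed molecules of the two sides: what the product side has, less what the reactant side has. This step's reaction energy: -21.1 kcal/mol in electronic energy, -18.6 kcal/mol with zero-point energy; the correction is +2.5 kcal/mol. Zero-point energy is what vibrations hold even at absolute zero; two molecules end as one, so free motion has turned into further vibrations, and the product side holds more zero-point energy. For the 22,029 computed steps of whatever class in which two molecules become one, the largest with 28 non-hydrogen atoms, the correction has a median of +4.5 kcal/mol, and four in five lie between +3.4 kcal/mol and +5.6 kcal/mol; a step of an unknown class can go by this: add 4.5 kcal/mol to its electronic reaction energy, give or take 1.1 kcal/mol. That count is mostly of cycloadditions, though, and a whole class of any kind can lie outside its margin. Among 49 counted steps of this class the median correction is +2.6 kcal/mol; +2.4 kcal/mol to +2.9 kcal/mol holds four in five; this step lies inside that range. To estimate the reaction energy with zero-point energy of a further step of this class, add 2.6 kcal/mol to its electronic reaction energy and allow 0.3 kcal/mol (how far that range reaches from its median); both margins are on the correction between the two kinds of energy, neither on the level's own error. For this step the coarser estimate is -16.6 kcal/mol, the computed value -18.6 kcal/mol: 2.0 kcal/mol away, outside the coarser rule's margin of 1.1 kcal/mol. The class's rule on this step: -21.1 kcal/mol plus 2.6 kcal/mol gives -18.5 kcal/mol, 0.1 kcal/mol from the computed -18.6 kcal/mol, inside the class's margin of 0.3 kcal/mol; of the two the class's rule lands nearer.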